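Which groups sit on or next to the reacting atoms in `N#Cc1ccc([C:3]#[N+:8][N-:1][CH:6]=[CH2:5])cc1>>N#Cc1ccc([C:3]2=[N:8][N:1]=[CH:6][CH2:5]2)cc1`?

The step drawn here, read from left to right, is a 1,5-electrocyclisation of an N-vinyl nitrile imine.

The left side, `[CH2:5]=[CH:6][N-:1][N+:8]#[C:3]c1ccc(C#N)cc1`, is an open molecule whose reacting part is a chain of five atoms: C3, N8, N1, C6 and C5. A triple bond joins C3 and N8, a positive charge is drawn on N8, and a negative charge is drawn on N1. C3, at one end of that chain, carries a phenyl ring with a cyano group in the para position. C5, at the other end, is the methylene terminus of the vinyl group, and C6 is the vinyl carbon with one hydrogen.

What stands on the right? The product `N#Cc1ccc(C2=NN=CC2)cc1` is a neutral molecule with a five-membered ring that holds two neighbouring nitrogen atoms, and it has no formal charges.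

Which bond is new, and which is gone? C3-C5 forms and closes the ring. It is the one new connection between atoms, and the drawing loses none.

What happens to the bonds next to it? C3-N8 drops to a double bond. C6-C5 drops to a single bond. N1-C6 rises to a double bond.

The geometries, the harmonic frequencies and the energies all come from one level, B3LYP-D3(BJ)/def2-SVP in the gas phase; the class is one in which one molecule becomes another; each reaction energy is the difference between the reactant and the product, each at its lowest located minimum: what the product side has, less what the reactant side has.

In electronic energy the reaction energy is -37.8 kcal/mol, with zero-point energy -36.3 kcal/mol: this step's correction comes to +1.5 kcal/mol.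

Every vibration keeps some energy even at absolute zero, its zero-point energy; no molecule is gained or lost here, so the correction reflects stiffer or softer vibrations, not more or fewer of them.

Whatever the class, over 14,077 computed steps in which one molecule becomes another, the largest with 26 non-hydrogen atoms, around a median of 0.0 kcal/mol, four in five of the corrections lie from -0.9 kcal/mol to +1.8 kcal/mol; for a step whose class is not counted, that gives: the electronic reaction energy as it stands, margin 1.8 kcal/mol.

In this class by itself 133 steps are counted: a median correction of +1.5 kcal/mol, with four in five from +1.2 kcal/mol to +1.7 kcal/mol; this step's own correction lies inside that range.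

With the class known, add 1.5 kcal/mol to a further step's electronic reaction energy to get the one with zero-point energy, with a margin of 0.3 kcal/mol (how far that range reaches from its median); what the margin covers is the correction's spread, not the error of a reaction energy.

Here the rule by the count of molecules leaves -37.8 kcal/mol as it stands, and the calculation gives -36.3 kcal/mol: a gap of 1.5 kcal/mol, inside that rule's margin of 1.8 kcal/mol.

The class's rule on this step: -37.8 kcal/mol plus 1.5 kcal/mol gives -36.3 kcal/mol, which is the computed value to the tenth; of the two the class's rule lands nearer. This step's electronic reaction energy is better taken from ωB97M-V/def2-TZVP, which on the same geometries gives -50.6 kcal/mol.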